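When these two molecules join, does one new bond run ahead of the other? Here is the step: `CC(C)/[CH:6]=[N+:9]1/CCC(=O)[N-:4]1.C[N:7]=[CH2:2]>>CC(C)[C@H:6]1[N:9]2CCC(=O)[N:4]2[CH2:2][N:7]1C`. The step drawn here, read from left to right, is a 1,3-dipolar cycloaddition of an azomethine imine to an imine. partner A is `CC(C)/[CH:6]=[N+:9]1/CCC(=O)[N-:4]1`, which bears N4, C6 and N9, and partner B is `[CH2:2]=[N:7]C`, which bears C2 and N7.

I start with the structures. Partner A has a five-membered ring in which a positive N9 and a negative N4 are joined to each other. N4 also carries the carbonyl carbon. C6 is double-bonded to N9 and bears the isopropyl group. In partner B, C2 is a methylene end and N7 bears a methyl group. Two bonds must form: C6-N7 and N4-C2. C6-N9 drops to a single bond. N7-C2 drops to a single bond. That is my list of changes.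

Now I go to the saddle point, which has a single imaginary frequency of 427i cm-1. How long are the new bonds there? The optimised structure shows lengths of 2.02 Å for C6-N7 and 2.05 Å for N4-C2 at the transition state. Against that stand C6-N7 measuring 1.46 Å at the product end of the path and N4-C2 measuring 1.45 Å.

Next I need a measure of progress. Bond orders are Wiberg bond orders in the IAO basis and charges are IAO charges, at B3LYP-D3(BJ)/def2-SVP. At the saddle point I read a bond order of 0.46 for C6-N7 at the transition state and a bond order of 0.43 for N4-C2. C6-N7 and N4-C2 are about equally far along at the transition state. On average the two forming bonds stand at 45% of their change in bond order at the transition state, and the saddle point is central. The path has a single stage.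

Which partner gives electrons? In the calculation, partner A has given up 0.03 e of charge at the transition state, and partner B has taken up 0.03 e of charge at the transition state.

I turn to energies now. The setting, unless another is named: electronic energy, ωB97M-V/def2-TZVP//B3LYP-D3(BJ)/def2-SVP, the gas phase, with a barrier measured from the complex of the two partners. The path computed for this step runs through the exo saddle point. What does bending each partner cost? The electronic distortion energy of partner A at B3LYP-D3(BJ)/def2-SVP in the gas phase, 25.8 kcal/mol, is larger than that of partner B, 11.3 kcal/mol. How high is the climb? The calculation finds a barrier that comes to 24.4 kcal/mol in electronic energy above the complex of the two partners at ωB97M-V/def2-TZVP//B3LYP-D3(BJ)/def2-SVP in the gas phase. Where does the step end? The path closes with a reaction energy of -22.4 kcal/mol in electronic energy between the minima at the two ends of the path at ωB97M-V/def2-TZVP//B3LYP-D3(BJ)/def2-SVP in the gas phase.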